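Question: which bonds change between the named atoms of this step, and what barrier does the calculation give for it? The step is `C[C:8]#[N+:6][C-:2](c1ccccc1)[CH:3]=[C:7](C)[CH3:5]>>C/[CH:8]=[N:6]/[C:2](c1ccccc1)=[CH:3]\[C:7](C)=[CH2:5]`: in the reactant a phenyl group sits on C2, a methyl group sits on C8, and C7 carries a further methyl group as well as the methyl carbon C5. The step drawn here, read from left to right, is a [1,6] shift of hydrogen from a methyl group, cis to the dipole on the far carbon of the vinyl group, to the nitrile carbon of a C-vinyl nitrile ylide, giving a 2-azatriene. The reactant has a formal positive charge on N6 and a formal negative charge on C2, with N6 joined to C8 by a triple bond and to C2 by a single bond. C3 bears one hydrogen and links C2 to C7. H5 passes from C5 to C8: the H5-C5 bond breaks and the H5-C8 bond forms. C5 ends as a methylene end, and C5-C7 rises to a double bond. C7-C3 drops to a single bond, and C3-C2 rises to a double bond. In the product C8 bears the former H5 and is joined to N6 by a double bond, and no atom carries a formal charge. As its zero a barrier has the reactant at its lowest located minimum; barriers are told in electronic energy, at B3LYP-D3(BJ)/def2-SVP; every structure stays as optimised in the gas phase; a solvent model changes the energy alone. This step has a barrier of 12.0 kcal/mol in a conductor-like polarizable continuum model of acetonitrile and one of 12.5 kcal/mol in the SMD (solvation model based on density) continuum model of acetonitrile, and the shift is +0.5 kcal/mol. In the class as counted, 166 steps, the same change of model shifts the barrier by +0.6 kcal/mol in the median, and by +0.5 kcal/mol to +0.8 kcal/mol in eight of ten; this step is one of the counted; it lies at the lower edge of that span. With a further step of the class in view, the barrier in the conductor-like model of acetonitrile plus 0.6 kcal/mol serves as the estimate of the one in the SMD model of acetonitrile, in most cases within 0.2 kcal/mol, the span's greatest distance from the median; the margin takes up the spread of the shift: how near a continuum model comes to a real solvent is another matter. On the present step 12.0 kcal/mol plus 0.6 kcal/mol comes out at 12.6 kcal/mol; the barrier computed in the SMD model of acetonitrile is 12.5 kcal/mol; the gap, 0.1 kcal/mol, lies inside the margin; the barrier in the conductor-like model of acetonitrile, left as it is, lies 0.5 kcal/mol from the value computed in the SMD model of acetonitrile.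

How often such an estimate holds was counted on some computed cases of the class; for further cases it may hold less often.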